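Which bonds have to be made and broken in `C[C:2]1=[C:1](C)[C@@H:6](F)[C:9]1=O>>C[C:2](/[C:1](C)=[CH:6]/F)=[C:9]=O`, and what becomes of the barrier of this step between two kinds of calculation?

The step drawn here, read from left to right, is an electrocyclic ring opening of a cyclobutenone to a vinylketene.

One ring bond has to break, C9-C6. No link appears between atoms that were apart in the reactant: the other three changes lie in bonds that are already there. C9-C2 rises to a double bond, C1-C6 rises to a double bond, and C2-C1 drops to a single bond.

Now look at where those bonds sit in the reactant. It is a four-membered ring of carbon atoms, running C2, C1, C6, C9 and back to C2. C2 and C1 share the ring's double bond, and each of them bears a methyl group. C6 is the one saturated ring carbon, and it is a stereocentre with four different neighbours: fluorine, hydrogen, C1 and C9. C9 is the carbonyl carbon, doubly bonded to its oxygen and joined to C2 and C6. So the bond that breaks, C9-C6, joins the carbonyl carbon to the fluorine-bearing carbon, and it lies across the ring from the double bond C2-C1.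

The product is an open chain with two new features. One is a ketene unit, in which C9 bears double bonds to both C2 and the oxygen, while C2 keeps its methyl group. The other is a fluorinated alkene end: C6 bears its fluorine and hydrogen on a double bond to C1, its stereocentre is gone, and the structure is drawn with the fluorine trans to C2.

Both barriers are electronic energies in the gas phase, counted from the reactant at its lowest located minimum, on geometries from B3LYP-D3(BJ)/def2-SVP.

At B3LYP/def2-SVP this step's barrier is 25.6 kcal/mol, at B3LYP-D3(BJ)/def2-SVP 25.0 kcal/mol: a move by -0.6 kcal/mol.

Its class, 578 steps computed alike, has a median of -0.5 kcal/mol for that change, with eight of ten from -1.3 kcal/mol to +0.1 kcal/mol: this step lies inside that span.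

Between B3LYP/def2-SVP and B3LYP-D3(BJ)/def2-SVP the class's median move is small, -0.5 kcal/mol: on a next step of this class computed alike it is the allowance that counts: 0.8 kcal/mol around the barrier at B3LYP/def2-SVP with the median added, as in eight of ten or more of these steps.

Held against this step: the sum, 25.1 kcal/mol, lies 0.1 kcal/mol from the barrier at B3LYP-D3(BJ)/def2-SVP, 25.0 kcal/mol: inside the allowance.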